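`C[C@H]1C[C@@H](C)CN(C1)S(c1cc[c:1]([C:5]([NH:7][c:4]2[n:8]nc([nH:2]2)-c2sccc2)=[O:6])cc1)(=O)=O`

The bond C5-N7 is what moves, and it answers your question about how this amide turns. Here is the molecule: `C[C@H]1C[C@@H](C)CN(C1)S(c1cc[c:1]([C:5]([NH:7][c:4]2[n:8]nc([nH:2]2)-c2sccc2)=[O:6])cc1)(=O)=O`

No bond forms or breaks: this is a turn about the carbon-nitrogen bond in an N-aryl amide. On the carbon side of that bond sit O6 and C1, and C1 belongs to a benzene ring that carries a sulfonyl group and, through it, a piperidine ring with methyl groups. On the nitrogen side sit H7 and C4. C4 belongs to a triazole ring, which also bears a thiophene ring. H2 sits on the ring nitrogen bonded to C4, and N8 is the other ring nitrogen bonded to C4. A neural network potential named OrbMol v2 yielded both geometries and energies.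

The drawing leaves several things open. Which group faces O6 at each end? Does N7 keep its shape on the way over? Does the triazole ring sit still? How far does H2 stand from O6? What does the climb cost?

Start with the groups on N7. C4 and H7 trade places: C4 is on the side of O6 at the outset, H7 at the finish. The torsion angle O6-C5-N7-H7 runs from about -175° through 62° at the top to about 10°. The dihedral angle O6-C5-N7-C4 reads -65° at the top, against about 5° at the outset and about -170° at the finish. At the top both groups on N7 lean toward O6, one on each face of the carbonyl plane.

Now read the bonds around the carbonyl carbon. C5-N7 stands at 1.44 Å at the top, against 1.36 Å at the outset and 1.38 Å at the finish. At the outset C5-C1 is 1.50 Å, at the top 1.48 Å, at the finish 1.50 Å. At the top C5-O6 reads 1.21 Å; it is 1.22 Å at the outset and 1.21 Å at the finish.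

Take the remaining shape questions in turn. The total of the bond angles around N7 moves from 360° through about 335° at the top to 360°. A turn about N7-C4 comes with the motion. At the outset the departure from flat about N7-C4 is about 0°, at the top about 30°, at the finish about 50°. H2···O6 reads 2.3 Å at the top, against 2.1 Å at the outset and 4.1 Å at the finish.

Last come the energies. The measure is gas-phase electronic energy, from the starting form. The climb takes a barrier of 19.6 kcal/mol. The barrier is that of a single starting conformer. Counted from the start, the final form is 7.2 kcal/mol higher. The final form then faces 12.4 kcal/mol for the reverse step. OrbMol v2 imitates ωB97M-V/def2-TZVPD. This walk follows the turn described above, and its scope ends there. Only one of the two ways over the top was computed.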